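The bonds that have to be made and broken carry the atom labels of the reaction as drawn: `Brc1ccc([C:10]([CH:6]=[C:4]=[O:9])=[O:1])cc1.C[C:8]#[CH:2]>>C[c:8]1[c:4](=[O:9])[cH:6][c:10](-c2ccc(Br)cc2)[o:1][cH:2]1`. As drawn, from left to right, this step is a [4+2] cycloaddition of an alpha-oxoketene with an alkyne to a 4H-pyran-4-one. Two bonds form, O1-C2 and C4-C8, and each joins an atom of one reactant to an atom of the other. The reactant on the left, `[O:9]=[C:4]=[CH:6][C:10](=[O:1])c1ccc(Br)cc1`, has a ketone carbon, C10, double-bonded to O1 and bearing a para-bromophenyl group. The other neighbour of C10 is C6, a carbon with one hydrogen, and C6 is double-bonded to C4, the central carbon of the ketene unit, which is in turn double-bonded to O9. The reactant on the right, `[CH:2]#[C:8]C`, is propyne: its terminal carbon C2 bears one hydrogen, C8 bears the methyl group, and a triple bond joins the two. The new bond O1-C2 links the ketone oxygen to the terminal alkyne carbon, and the new bond C4-C8 links the central ketene carbon to the methyl-bearing alkyne carbon. The product, `C[c:8]1[cH:2][o:1][c:10](-c2ccc(Br)cc2)[cH:6][c:4]1=[O:9]`, contains a six-membered ring with one oxygen atom in it. The ring atoms run O1, C2, C8, C4, C6, C10. No pair of atoms bonded in the reactants is left unbonded in the product. O1-C10 drops to a single bond. C6-C4 drops to a single bond. C10-C6 rises to a double bond. C2-C8, triple in propyne, is a double bond in the product. C4 is the carbonyl carbon of the ring, bonded to C6, C8 and O9. Electronic energies in the gas phase are used throughout; a reaction energy is the difference between the separate, relaxed molecules of the two sides; the geometries come from B3LYP-D3(BJ)/def2-SVP and stay the same at both levels. At B3LYP-D3(BJ)/def2-SVP this step's reaction energy is -62.5 kcal/mol; at B3LYP-D3(BJ)/def2-TZVP it is -54.6 kcal/mol; the shift is +7.9 kcal/mol. For this class (277 counted steps), the same change of level shifts the reaction energy by +7.7 kcal/mol in the median, by +7.0 kcal/mol to +8.8 kcal/mol in eight of ten; among those counted, this step lies inside that span. On a further step of the class, the class's rule gives its reaction energy at B3LYP-D3(BJ)/def2-TZVP as the one at B3LYP-D3(BJ)/def2-SVP plus 7.7 kcal/mol, with a margin of 1.1 kcal/mol, as far as that span reaches from the median; what the margin covers is the shift's spread among the counted steps, not the error of either level. On this step: -62.5 kcal/mol plus 7.7 kcal/mol gives -54.8 kcal/mol, where B3LYP-D3(BJ)/def2-TZVP gives -54.6 kcal/mol; the difference, 0.2 kcal/mol, is inside the margin.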